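`COC(=O)C[NH2+:7][BH3-:1].CC(C)[CH:9]=[O:3]`

Two bonds have to be made here, H7-O3 and H1-C9, and two have to be broken, H7-N7 and B1-H1, in the reaction as drawn: `COC(=O)C[NH2+:7][BH3-:1].CC(C)[CH:9]=[O:3]>>COC(=O)C[NH:7][BH2:1].CC(C)[CH2:9][OH:3]`. As drawn, from left to right, this step is a transfer of two hydrogens from an amine borane to a carbonyl group.

Read from the left, `COC(=O)C[NH2+:7][BH3-:1]` carries a formal positive charge on N7 and a formal negative charge on B1, and the two atoms are bonded to each other. N7 holds two hydrogens, of which H7 is the one that moves, and it also bears a methylene carbon linked to the methyl ester group. B1 holds three hydrogens, of which H1 is the one that moves. The aldehyde `CC(C)[CH:9]=[O:3]` has a double bond between C9 and O3, and C9 bears an isopropyl group. On the right, `CC(C)[CH2:9][OH:3]` has the former H7 on O3 and the former H1 on C9. C9-O3 drops to a single bond. In `COC(=O)C[NH:7][BH2:1]`, B1 and N7 are still joined and neither atom has a formal charge. The two hydrogens thus arrive at different atoms of the aldehyde from different atoms of the amine borane.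

What the drawings leave open concerns the path: how high it climbs, where its transition state lies, and how the four bonds share the change. The level is B3LYP-D3(BJ)/def2-SVP in the gas phase and the energies are given in electronic energy, unless something else is named; a barrier is counted from the complex of the two partners. Bond orders are Wiberg bond orders in the IAO basis.

The atoms to watch along the path are H7 and H1: in the calculation, at 2% of the stretch of the path in which the bonds change the electronic energy at B3LYP-D3(BJ)/def2-SVP in the gas phase is 4.6 kcal/mol above the complex of the two partners, with H7-O3 at 1.73 Å (bond order 0.08), H1-C9 at 2.06 Å (0.06), H7-N7 at 1.04 Å (0.80), B1-H1 at 1.23 Å (0.90). Where does the transition state lie? The transition state lies at 45% of the stretch of the path in which the bonds change, and judged by how far the bond changes have come, the transition state is early. How high is the barrier at that point? The calculation gives a barrier in electronic energy above the complex of the two partners at B3LYP-D3(BJ)/def2-SVP in the gas phase that comes to 11.5 kcal/mol. Beside it stands a barrier in electronic energy above the complex of the two partners at ωB97M-V/def2-TZVP//B3LYP-D3(BJ)/def2-SVP in the gas phase that comes to 15.4 kcal/mol.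

Of the two bonds at H1, how do B1-H1 and H1-C9 stand at the transition state? B1-H1 and H1-C9 are about equally far along at the transition state. And how do the two bonds that break compare there, B1-H1 and H7-N7? B1-H1 is further along than H7-N7 at the transition state. Do the four bonds change together or one after the other? B1-H1 reaches half of its change at 46% of the stretch of the path in which the bonds change, and H1-C9 reaches half of its change at 47% of that stretch. For the bonds at H7, H7-O3 reaches half of its change at 50% of that stretch, and H7-N7 reaches half of its change at 51% of that stretch. How many stages does the path have? The path runs in one stage.

The bonds to look at now are H7-N7 and B1-H1: at 76% of the stretch of the path in which the bonds change the electronic energy at B3LYP-D3(BJ)/def2-SVP in the gas phase is 4.3 kcal/mol below the complex of the two partners, with H7-O3 at 0.98 Å (bond order 0.76), H1-C9 at 1.12 Å (0.82), H7-N7 at 1.70 Å (0.11), B1-H1 at 1.72 Å (0.13). The point at 76% of that stretch is not the path's end: its energy stands 14.3 kcal/mol above the minimum at the product end of the path. The step has a reaction energy in electronic energy between the minima at the two ends of the path at B3LYP-D3(BJ)/def2-SVP in the gas phase that comes to -18.6 kcal/mol.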